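In `Brc1ccc(C[CH:5]=[O+:9][BH3-:7])cc1>>Brc1ccc(C[CH2:5][O:9][BH2:7])cc1`, the H7-C5 bond has to be made and the B7-H7 bond has to be broken.

The step drawn here, read from left to right, is a hydride shift from boron to carbon in the Lewis adduct of a borane and a carbonyl compound.

What is the reactant? It is one molecule, the adduct of borane with an aldehyde that carries a para-bromophenyl group on its methylene carbon. Boron is attached to the carbonyl oxygen O9. The drawing puts a formal positive charge on O9 and a formal negative charge on B7, and the molecule as a whole is neutral.

What stands at the carbon that receives the hydrogen? C5 is the aldehyde carbon. It carries one hydrogen of its own, a double bond to O9 and the methylene group, which links it to the benzene ring. The bromine stands on that ring, para to the chain. As drawn, the methylene group, the ring and the bromine take part in no bond change.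

What stands at boron? B7 has four neighbours: O9 and three hydrogens, of which H7 is the one that moves. C5 and B7 are both bonded to O9, so H7 passes between two atoms that share a neighbour.

What happens to the bonds at oxygen? C5-O9 drops to a single bond. B7-O9 is drawn as a single bond on both sides.

What is new in the product? It is an alkoxyborane without formal charges: C5 is now a methylene carbon bearing the former H7, and B7 keeps two hydrogens and has three neighbours.

Counted from the reactant at its lowest located minimum: electronic energies, gas phase, geometries from B3LYP-D3(BJ)/def2-SVP throughout.

Between B3LYP/def2-SVP and B3LYP-D3(BJ)/def2-SVP this step's barrier moves by -0.7 kcal/mol: from 16.1 kcal/mol to 15.4 kcal/mol.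

The class's own record, 151 steps computed alike: a median move of -1.0 kcal/mol, eight of ten from -1.8 kcal/mol to -0.5 kcal/mol: this step lies inside that span.

Add the class's median to a barrier at B3LYP/def2-SVP: in eight of ten or more of these steps the sum lay within 0.8 kcal/mol of the barrier at B3LYP-D3(BJ)/def2-SVP; on a next step of the class allow for as much.

For this step too the sum came within the allowance: 15.1 kcal/mol, 0.3 kcal/mol from its barrier at B3LYP-D3(BJ)/def2-SVP; without the median added the miss is 0.7 kcal/mol; this step is itself among the 151 steps counted.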